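In the step `Br[C:6]#[N+:5][O-:7].CC[C:4](C)=[CH2:2]>>CC[C@:4]1(C)[O:7][N:5]=[C:6](Br)[CH2:2]1`, which bonds change between the labelled atoms, and what sits at those atoms?

On the left of the arrow, `[O-:7][N+:5]#[C:6]Br` carries a bromine atom on C6, and C6 is triple-bonded to N5, which is bonded in turn to O7. N5 bears a formal plus charge and O7 a formal minus charge. In `[CH2:2]=[C:4](C)CC` the double bond joins C2 and C4: C2 is a methylene end with two hydrogens, and C4 bears a methyl group and an ethyl group and has no hydrogen of its own.

As drawn, from left to right, this step is a 1,3-dipolar cycloaddition of a nitrile oxide to an alkene.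

The chain of C6, N5 and O7 brings three atoms to the step, and C2 and C4 bring two. The ends of that chain, C6 and O7, are the atoms that gain new partners. Two bonds form: C6-C2 joins the bromine-bearing carbon to the methylene end, and O7-C4 joins the oxygen to the carbon with the methyl and ethyl groups. C6-N5 drops to a double bond. C2-C4 drops to a single bond. O7 and N5 are joined by a single bond on both sides of the arrow as drawn, and N5 stays between C6 and O7. The bromine atom stays on C6, and the methyl and ethyl groups stay on C4. What is new in `CC[C@@:4]1(C)[CH2:2][C:6](Br)=[N:5][O:7]1` is a ring of five atoms, closed by the two new bonds, and the formal charges are gone: C2 is now a ring methylene, and C4 is a stereocentre carrying methyl, ethyl, O7 and C2.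

Barriers from the separated molecules, in electronic energy, in the gas phase, on geometries optimised at B3LYP-D3(BJ)/def2-SVP. 4.9 kcal/mol at B3LYP-D3(BJ)/def2-SVP, 9.9 kcal/mol at ωB97M-V/def2-TZVP: this step's barrier moves by +5.0 kcal/mol between the two. In its class, 1,453 steps computed alike, the same change comes to +4.9 kcal/mol in the median and to between +3.8 kcal/mol and +5.7 kcal/mol in eight of ten: this step lies inside that span. For a next step of this class computed alike: add the class's median to the barrier at B3LYP-D3(BJ)/def2-SVP and allow for 1.1 kcal/mol: so near the sum came to the barrier at ωB97M-V/def2-TZVP in eight of ten or more of these steps. Tried on this step: 9.8 kcal/mol expected, 9.9 kcal/mol found at ωB97M-V/def2-TZVP: off by 0.1 kcal/mol, inside the allowance.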